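I begin with what the forecaster had. It could see the structures, the bonds that change and the question asked. It could see no number from the calculation. I read the step as drawn: `c1ccc(-c2[nH]nc(c2/[NH+:2]=[C:1](/c2ccc(F)cc2)C)C(OCC)=O)cc1C.C[c:7]1[nH:6]cc[cH:3]1.c1cccc(c1)OP(Oc1ccccc1)(=O)[O-]>>c1c(-c2[nH]nc(c2[NH:2][C@:1]([C@H:3]2[C:7](C)=[NH+:6]C=C2)(c2ccc(F)cc2)C)C(OCC)=O)cccc1C.[O-]P(Oc1ccccc1)(=O)Oc1ccccc1`. The step is an addition of an indole or pyrrole to an iminium ion, with a phosphate beside both.

C1 bears a methyl group and a fluorophenyl ring. It is double-bonded to N2, which carries the positive charge. C3 is a ring carbon of the pyrrole, and its neighbour C7 carries the methyl group. One bond forms, C1-C3. N2-C1 drops to a single bond. C7-N6 turns into a double bond. The diphenyl phosphate is drawn the same on both sides.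

I turn to how the forecaster reasoned. It expected C1 to be a reluctant electrophile. It reasoned that the new carbon would be costly to form. It argued that the fluorophenyl ring should donate into C1 and temper the cation. The forecaster thought the pyrazole with its ester group would offset this somewhat. It pictured the phosphate bridging the hydrogens on N2 and N6. It expected that contact to organise the approach, and it reasoned that the ion pair would be strongly stabilised in the reactants. Attack at C3 should be less favourable than attack at the alpha position. The forecaster assumed the methyl group would help at C7. It concluded that the new bond should be at a fairly advanced stage at the transition state. It guessed a barrier and a C1-C3 distance from these points.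

Now the new bond. The computation returns a C1-C3 length of 1.61 Å at the product end of the path. Beside it stands a C1-C3 distance of 1.96 Å in the transition state. The guess of 2.08 Å for C1-C3 turned out 0.12 Å too long.

Next, how far the bonds have changed. The bond orders are Wiberg values, by GFN2-xTB. I read C1-C3 with a bond order of 0.48 at the saddle and N2-C1 with a bond order of 1.25. The two ring bonds come in as C3-C7 with a bond order of 1.19 and C7-N6 with a bond order of 1.45.

I want the energies now. The measure is gas-phase electronic energy, from the starting minimum, unless noted; in that minimum the molecules lie together as one complex. Geometries and energies are those of OrbMol v2, which is a neural network potential. For the whole step I note a reaction energy that comes to 19.1 kcal/mol from start to end of the path, where the products remain together as an ion pair. The height of the step is my last question. This step carries a barrier that comes to 23.4 kcal/mol. The blind guess of 15.0 kcal/mol for the barrier was 8.4 kcal/mol too low. A single initial conformer underlies the barrier. The potential was fitted to ωB97M-V in def2-TZVPD. One shift fitted to DFT on similar steps raised the energy of the saddle point by four tenths of a kcal/mol.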